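A: Start from the drawing, `C[C@H]1[N:5]([CH3:9])[C:1]1(C)[CH3:4]`. It is a three-membered ring of two carbons and the nitrogen N5. C1 is the ring carbon that carries two methyl groups, one of them C4. N5 carries the methyl group C9, and H9 is one of its hydrogens. The other ring carbon bears one methyl group and one hydrogen.

B: And the products?

A: Methane, `[CH4:4]`, and `C[C@H]1[N+:5]([CH2-:9])=[C:1]1C`, which keeps the three-membered ring. C1-C4 breaks, C9-H9 breaks, and C4-H9 forms. In the drawing N5 ends with a positive formal charge and C9 with a negative one, and N5-C1 rises to a double bond. The reacting atoms C1, C4, H9, C9 and N5 make a ring of five at the transition state.

B: What would one expect without numbers?

A: The forecaster reasoned that nothing in the reactant helps the step. It reasoned that an ordinary single bond to a quaternary ring carbon must go, and it mistook the methyl group that gives up the hydrogen for an unactivated one, though that group's C-H bonds are α to the amine nitrogen. The forecaster judged that the nitrogen lone pair would give only slight compensation for separating charge. It therefore expected a barrier like that of a plain homolysis of a carbon-carbon bond.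

B: And the place of the transition state?

A: The forecaster expected it late, with the methyl group largely detached and the hydrogen already moving across. It also reasoned that the methyl group should be pushed away from its ring carbon and only then take the hydrogen, so that the path would run in two stages through one transition state. Within the hydrogen transfer, the old and the new bond to hydrogen should change in concert.

B: Then walk the path. What are the conventions?

A: For the energies, barriers are counted from the minimum at the reactant end of the path; unless something else is named they are given in electronic energy, in the gas phase, at B3LYP-D3(BJ)/def2-SVP. For the bonds, the bond orders are of Wiberg's kind, in the IAO basis.

B: Where do the methyl group and H9 stand at the start of the bond changes?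

A: The calculation gives that at 1% of the stretch of the path in which the bonds change the electronic energy at B3LYP-D3(BJ)/def2-SVP in the gas phase is 42.8 kcal/mol above the minimum at the reactant end of the path, with C4-H9 at 2.16 Å (bond order 0.02), C9-H9 at 1.10 Å (0.93), C1-C4 at 1.98 Å (0.88).

B: Next I would look for the top. Where is it?

A: By the calculation, the transition state comes at 58% of the stretch of the path in which the bonds change. On its character, the blind forecast that the transition state would be late does not hold: judged by how far the bond changes have come, the transition state is central.

B: How high?

A: The calculation gives a 90.9 kcal/mol barrier in electronic energy above the minimum at the reactant end of the path at B3LYP-D3(BJ)/def2-SVP in the gas phase. A single-point energy on the same geometry gives a 98.8 kcal/mol barrier in electronic energy above the minimum at the reactant end of the path at ωB97M-V/def2-TZVP//B3LYP-D3(BJ)/def2-SVP in the gas phase. On the height, the blind forecast of 82.0 kcal/mol for the barrier in electronic energy above the minimum at the reactant end of the path at B3LYP-D3(BJ)/def2-SVP in the gas phase came out 8.9 kcal/mol too low.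

B: Does the path show separate phases?

A: On its shape, the blind forecast that the path would run in two stages does not hold: the path runs in one stage.

B: And the two bonds to H9, do they go as a pair?

A: For each the calculation has a midpoint: C4-H9 reaches half of its change at 58% of the stretch of the path in which the bonds change, and C9-H9 reaches half of its change at 58% of that stretch. On the sequence, the blind forecast that the two bonds would change together along the path is left without a verdict here.

B: Finally, look at the methane and at C9 near the product end.

A: There the calculation gives that at 97% of the stretch of the path in which the bonds change the electronic energy at B3LYP-D3(BJ)/def2-SVP in the gas phase is 70.4 kcal/mol above the minimum at the reactant end of the path, with C4-H9 at 1.10 Å (bond order 0.90), C9-H9 at 1.95 Å (0.07), C1-C4 at 2.67 Å (0.04).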